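A: The bonds to account for are those of `Br[C@@H:5]1[CH2:2][CH:1]=[N:4]1>>Br/[CH:5]=[N:4]\[CH:1]=[CH2:2]`. C2-C5 breaks. C2-C1 rises to a double bond, N4-C5 rises to a double bond, and C1-N4 drops to a single bond.

B: Does any bond form between atoms that were apart in the ring?

A: None does. The ring as drawn has four atoms, C1, C2, C5 and N4, and the bromine stands on C5. Cut C2-C5 and the ring is gone, so the three remaining ring bonds make up an open chain that runs from C5 through N4 and C1 to C2.

The step drawn here, read from left to right, is a four-electron ring opening of a 1-azetine.

B: Where were the structures optimised?

A: The saddle point and the minima on both sides were optimised at B3LYP-D3(BJ)/def2-SVP. Every other level is a single point on those geometries.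

B: Then two questions are open. How high is this barrier, and how far does the number differ from level to level?

A: Let us take the differences ahead of the barriers. What follows is electronic energy at B3LYP-D3(BJ)/def2-SVP in the gas phase wherever nothing else is named, with each barrier counted from the reactant at its lowest located minimum.

B: What does the dispersion term do?

A: At B3LYP-D3(BJ)/def2-SVP, in electronic energy, the D3(BJ) dispersion term moves the barrier, counted from the reactant at its lowest located minimum, by 0.4 kcal/mol, which counts as about the same.

B: And with the basis set changed?

A: Set against B3LYP-D3(BJ)/def2-SVP, B3LYP-D3(BJ)/6-31G(d)//B3LYP-D3(BJ)/def2-SVP raises the barrier, counted from the reactant at its lowest located minimum, by 1.2 kcal/mol, both in electronic energy in the gas phase.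

B: Now a new functional on that same basis set.

A: Set against B3LYP-D3(BJ)/def2-SVP, M06-2X/6-31G(d)//B3LYP-D3(BJ)/def2-SVP raises the barrier, counted from the reactant at its lowest located minimum, by 5.5 kcal/mol, both in electronic energy in the gas phase.

B: Keep that functional and take a third basis set.

A: Set against B3LYP-D3(BJ)/def2-SVP, M06-2X/def2-TZVP//B3LYP-D3(BJ)/def2-SVP raises the barrier, counted from the reactant at its lowest located minimum, by 3.8 kcal/mol, both in electronic energy in the gas phase.

B: One functional remains.

A: Set against B3LYP-D3(BJ)/def2-SVP, ωB97X-D/def2-SVP//B3LYP-D3(BJ)/def2-SVP raises the barrier, counted from the reactant at its lowest located minimum, by 5.5 kcal/mol, both in electronic energy in the gas phase.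

B: How high is the barrier itself at each level?

A: With the saddle point and the minima on both sides kept as optimised at B3LYP-D3(BJ)/def2-SVP, the barrier in electronic energy above the reactant at its lowest located minimum in the gas phase comes to 41.0 kcal/mol at B3LYP-D3(BJ)/def2-SVP, 41.4 kcal/mol at B3LYP/def2-SVP, 42.1 kcal/mol at B3LYP-D3(BJ)/6-31G(d), 46.5 kcal/mol at M06-2X/6-31G(d), 44.8 kcal/mol at M06-2X/def2-TZVP and 46.5 kcal/mol at ωB97X-D/def2-SVP.

B: Now the two ends of the step, the ring against the open chain. Which values belong to the levels, in that same order?

A: The ring opening carries a reaction energy in electronic energy between the separate, relaxed molecules of the two sides at B3LYP-D3(BJ)/def2-SVP in the gas phase that comes to -14.5 kcal/mol. Beside it stands a reaction energy in electronic energy between the separate, relaxed molecules of the two sides at B3LYP/def2-SVP//B3LYP-D3(BJ)/def2-SVP in the gas phase that comes to -14.8 kcal/mol.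

B: And the changed basis set?

A: Here comes a reaction energy in electronic energy between the separate, relaxed molecules of the two sides at B3LYP-D3(BJ)/6-31G(d)//B3LYP-D3(BJ)/def2-SVP in the gas phase that comes to -12.3 kcal/mol.

B: What remains for the other two functionals?

A: The list goes on with a reaction energy in electronic energy between the separate, relaxed molecules of the two sides at M06-2X/6-31G(d)//B3LYP-D3(BJ)/def2-SVP in the gas phase that comes to -7.7 kcal/mol. Next comes a reaction energy in electronic energy between the separate, relaxed molecules of the two sides at M06-2X/def2-TZVP//B3LYP-D3(BJ)/def2-SVP in the gas phase that comes to -9.7 kcal/mol. The ring opening closes with a reaction energy in electronic energy between the separate, relaxed molecules of the two sides at ωB97X-D/def2-SVP//B3LYP-D3(BJ)/def2-SVP in the gas phase that comes to -7.8 kcal/mol.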